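The reactant `C[N:2]1C[C:9](O)=[CH:6]N[C:5]1=O` is a six-membered ring. N2 carries a methyl group and is bonded to the carbonyl carbon C5 on one side and to a methylene group on the other. That methylene group leads to C9, which bears a hydroxyl group and is drawn with a double bond to C6. C6 carries one hydrogen and is joined to a ring nitrogen with an N-H bond, and this nitrogen closes the ring at C5. In the product `C[N:2]1C[C:9]1(O)[CH:6]1N[C:5]1=O` the six-membered ring is gone, and two three-membered rings stand in its place, linked through the bond from C9 to C6. One holds N2, the methylene carbon and C9; the other holds C6, the second nitrogen and the carbonyl carbon C5. Three bonds are redrawn. C5-C6 forms, N2-C9 forms, and N2-C5 breaks. The double bond C9-C6 drops to a single bond. The four reacting atoms N2, C5, C6 and C9 make up a ring of four atoms at the transition state.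

What would one expect from the structures alone? The forecaster reasoned that trading one six-membered ring for two three-membered rings should cost a great deal of energy. From such a costly product the forecaster inferred that the transition state would be late. The forecaster judged a four-centred exchange to be geometrically awkward. It reasoned that N2 would swing toward C9, pushing the electrons of the double bond onto C6, and that C6 would then attack C5 and expel N2. N2-C9 was therefore expected to change before N2-C5, and the path was expected to run in two stages through one transition state. For the barrier the forecaster argued that losing the amide and enol conjugation while two small rings are made should put it very high.

The path can now be followed from the reactant end. Two conventions are needed: by bond order is meant the Wiberg bond order in the IAO basis, and the level is B3LYP-D3(BJ)/def2-SVP in the gas phase and the energies are given in electronic energy, unless something else is named; a barrier is counted from the minimum at the reactant end of the path. The place to look on the way up is the contact between the carbonyl carbon and C6, set against the two bonds at N2: 24% into the stretch of the path in which the bonds change, the electronic energy at B3LYP-D3(BJ)/def2-SVP in the gas phase stands at 79.1 kcal/mol above the minimum at the reactant end of the path; C5-C6 is 1.77 Å long (bond order 0.31), N2-C9 is 2.12 Å long (0.05), N2-C5 is 1.59 Å long (0.85). On the sequence of the carbon-carbon bond and the aziridine bond, along the path C5-C6 changes before N2-C9. The forecaster's guess that N2 would go to C9 first, with C6 attacking C5 only afterwards, does not hold. The amide bond is placed by a like statement: along the path N2-C5 lags behind C5-C6. On the two bonds at N2: the blind forecast that N2-C9 would change before N2-C5 along the path has the bond orders at this early point leaning against it: they put N2-C5 ahead, though the lead is not wide enough on every measure for a firm call.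

Where is the top of the path? In the calculation the transition state lies at 56% of the stretch of the path in which the bonds change. On its position: the blind forecast that the transition state would be late holds: judged by how far the bond changes have come, the transition state is late. The calculation gives a barrier in electronic energy above the minimum at the reactant end of the path at B3LYP-D3(BJ)/def2-SVP in the gas phase that comes to 107.7 kcal/mol. On the same geometries it gives a barrier in electronic energy above the minimum at the reactant end of the path at ωB97M-V/def2-TZVP//B3LYP-D3(BJ)/def2-SVP in the gas phase that comes to 103.7 kcal/mol. On the height: the blind forecast of 70.0 kcal/mol for the barrier in electronic energy above the minimum at the reactant end of the path at B3LYP-D3(BJ)/def2-SVP in the gas phase came out 37.7 kcal/mol too low.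

Beyond the top, the thing to look at is how the two small rings and the old amide bond stand near the product end: 97% into the stretch of the path in which the bonds change, the electronic energy at B3LYP-D3(BJ)/def2-SVP in the gas phase stands at 90.3 kcal/mol above the minimum at the reactant end of the path; C5-C6 is 1.48 Å long (bond order 0.90), N2-C9 is 1.47 Å long (0.89), N2-C5 is 2.18 Å long (0.13). On the shape of the path: the blind forecast that the path would run in two stages does not hold: the path runs in one stage.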